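In `C[Si](C)(C)[C:7]#[CH:3].C[BH:1]C>>C[Si](C)(C)/[CH:7]=[CH:3]/[B:1](C)C`, the bonds to be made are C3-B1 and C7-H1, and the bond to be broken is B1-H1. The step drawn here, read from left to right, is a hydroboration of an alkyne by a free monomeric borane, boron and hydrogen adding to one side over four centres. Partner A is `[CH:3]#[C:7][Si](C)(C)C`, which bears C3 and C7, and partner B is `C[BH:1]C`, which bears B1 and H1.

C7 carries the trimethylsilyl group and C3 carries its own hydrogen. B1 holds two methyl groups beside H1. The drawing places boron on C3, the carbon without silicon, and hydrogen on C7, the carbon with silicon. On the right, B1 keeps both methyl groups, and C7 holds the silicon and the former H1. C3-C7 is drawn triple on the left and double on the right. What stays open cannot be read off the drawing. How far has each of the bonds come at the saddle point? Do the two new bonds advance at one pace, or does one of them run ahead? Which partner gives up electrons, what does it cost to bend each partner into shape, how high is the pass, and where does the step end?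

Geometry is the place to start. The optimised saddle point has C3-B1 at 1.72 Å and C7-H1 at 1.81 Å and B1-H1 at 1.26 Å at the transition state. The path starts from B1-H1 at 1.21 Å at the reactant end of the path and ends at C3-B1 at 1.57 Å at the product end of the path and C7-H1 at 1.10 Å. Distances alone leave the progress of each bond open, and bond orders are the measure for that; charges are IAO charges and bond orders are Wiberg bond orders in the IAO basis, at B3LYP-D3(BJ)/def2-SVP. C3-B1 has covered 58% of the way to its product bond order at the transition state. For the other new bond, C7-H1 has covered 17% of the way to its product bond order, and for the bond being broken, B1-H1 has covered 25% of the way to its product bond order. Comparing the bonds, C3-B1 is further along than C7-H1 at the transition state, and C3-B1 is further along than B1-H1 at the transition state. Over the whole set, the three forming and breaking bonds have made 33% of their change in bond order on average at the transition state, and the transition state is early. The path has a single stage.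

What moves across the pass? The saddle point carries a single imaginary frequency of 400i cm-1. In that mode, C7-H1 makes up 89% of the stretching of the three forming and breaking bonds in the imaginary mode, and C3-B1 makes up 9% of the stretching of the three forming and breaking bonds in the imaginary mode.

Which way does charge go? Partner A has given up 0.23 e of charge at the transition state, and partner B has taken up 0.23 e of charge at the transition state. On boron, the charge runs from 0.21 e on B1 at the reactant end of the path to 0.03 e on B1 at the transition state. Among the frontier orbitals, the gap from the HOMO of partner B to the LUMO of partner A at B3LYP-D3(BJ)/def2-SVP, 8.8 eV, is larger than the gap from the HOMO of partner A to the LUMO of partner B at B3LYP-D3(BJ)/def2-SVP, 6.7 eV.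

Energies come next, and the level is ωB97M-V/def2-TZVP//B3LYP-D3(BJ)/def2-SVP in the gas phase, the energies are given in electronic energy with zero-point energy and a barrier is counted from the separated molecules, unless something else is named. What does the bending of each partner cost? The electronic distortion energy of partner A at B3LYP-D3(BJ)/def2-SVP in the gas phase, 7.7 kcal/mol, is smaller than that of partner B, 22.8 kcal/mol. At that geometry the calculation finds an electronic interaction energy of -30.1 kcal/mol between the two distorted partners at the transition state at B3LYP-D3(BJ)/def2-SVP in the gas phase.

How high, then, is the pass? The step has a 4.3 kcal/mol barrier at ωB97M-V/def2-TZVP//B3LYP-D3(BJ)/def2-SVP in the gas phase, in electronic energy with zero-point energy, above the separated molecules. And where does it end? The two sides stand apart by a reaction energy of -37.0 kcal/mol at ωB97M-V/def2-TZVP//B3LYP-D3(BJ)/def2-SVP in the gas phase, in electronic energy with zero-point energy, between the separate, relaxed molecules of the two sides.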